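The reaction as drawn is `CC[N+:3](=[CH2:4])[C-:7](C#N)[C:1](CC(C)C)=[O:2]>>CC[N:3]1[CH2:4][O:2][C:1](CC(C)C)=[C:7]1C#N`. The step drawn here, read from left to right, is a ring closure of an acyl azomethine ylide to a 4-oxazoline. On the reactant side, N3 carries an ethyl group and is bonded to two carbons. One of them is C4, a methylene carbon joined to N3 by a double bond. The other is C7, which bears a cyano group and is singly bonded to the acyl carbon C1. C1 holds an isobutyl group and is doubly bonded to the oxygen O2. The ylide carries its two formal charges on neighbouring atoms: plus on N3 and minus on C7. The product `CC[N:3]1[CH2:4][O:2][C:1](CC(C)C)=[C:7]1C#N` carries no formal charge and contains a five-membered ring, made up of N3, C4, O2, C1 and C7 in that order. C4-O2 is the new bond, joining the methylene carbon to the acyl oxygen. No atom loses a bonded partner in the drawing; the other changes are changes of bond multiplicity. N3-C4 drops to a single bond. C1-O2 drops to a single bond as well. C7-C1 rises to a double bond, which stands in the ring between the carbon bearing the cyano group and the carbon bearing the isobutyl group. One set of geometries, optimised at B3LYP-D3(BJ)/def2-SVP, serves both levels; each reaction energy is taken between the reactant and the product, each at its lowest located minimum; the energies are electronic, in the gas phase. This step's reaction energy is -3.6 kcal/mol at B3LYP/def2-SVP and -3.2 kcal/mol at B3LYP-D3(BJ)/def2-SVP; that is a shift of +0.4 kcal/mol. Among the 55 steps counted for this class, the median shift is +1.0 kcal/mol, with eight of ten between +0.4 kcal/mol and +1.7 kcal/mol; among those counted, this step lies at the lower end of that span. As to a further step of the class, its reaction energy at B3LYP/def2-SVP plus 1.0 kcal/mol stands for the one at B3LYP-D3(BJ)/def2-SVP; 0.7 kcal/mol is the margin (how far that span reaches from its median); that margin is on the change of level alone; in this class the margin exceeds half of the median shift (0.7 kcal/mol against 1.0 kcal/mol): eight of ten counted steps shift the same way, by anything from +0.4 kcal/mol to +1.7 kcal/mol, so the rule gives the direction rather than the size. For this step the rule yields -3.6 kcal/mol plus 1.0 kcal/mol, that is -2.6 kcal/mol; at B3LYP-D3(BJ)/def2-SVP the calculation gives -3.2 kcal/mol; the two values lie 0.6 kcal/mol apart, inside the margin; taken over unchanged, the value at B3LYP/def2-SVP would lie 0.4 kcal/mol from the one at B3LYP-D3(BJ)/def2-SVP: closer than the rule's estimate.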